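What happens to the atoms in this step, and how high is its barrier?

Start with the groups on the reacting atoms, which you can read straight from the drawing: `C[B:5](C)[CH2:6][C:3](c1cc(F)cc(F)c1)=[O:9]>>C[B:5](C)[O:9][C:3](c1cc(F)cc(F)c1)=[CH2:6]`.

As drawn, from left to right, this step is a 1,3-shift of boron from carbon to oxygen in an alpha-boryl ketone.

Take the reactant from the boron end. B5 carries two methyl groups, and its third bond goes to the methylene carbon C6. C6 holds two hydrogens and is joined to the carbonyl carbon C3. C3 has a double bond to the oxygen O9, and its remaining bond goes to an aromatic ring. That ring is a phenyl ring of six carbons with two fluorine atoms, each meta to the ring carbon attached to C3. In the reactant O9 has C3 as its one neighbour. No formal charge is drawn on any atom. B5, C6, C3 and O9 make a chain in that order, and the two ends of that chain, B5 and O9, are the pair that must become bonded.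

Now read across the arrow. Four bonds change. B5-C6 breaks. B5-O9 forms. C3-O9 drops to a single bond. C6-C3 rises to a double bond. The methyl groups on B5 and the aromatic ring on C3 stand on the same atoms on both sides, and no hydrogen changes its carbon.

What is new in the product is this: B5 bears O9 in place of C6, O9 links B5 to C3, and C6 is a methylene end double-bonded to C3.

Barriers from the reactant at its lowest located minimum, in electronic energy, in the gas phase, on geometries optimised at B3LYP-D3(BJ)/def2-SVP.

The barrier of this step: 9.2 kcal/mol at B3LYP/def2-SVP; 10.1 kcal/mol at B3LYP-D3(BJ)/def2-SVP; the move, +0.9 kcal/mol.

Among the 41 steps of its class computed alike the median move is +0.9 kcal/mol; between +0.1 kcal/mol and +1.4 kcal/mol lie eight of ten: this step lies inside that span.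

Add the class's median to a barrier at B3LYP/def2-SVP: in eight of ten or more of these steps the sum lay within 0.8 kcal/mol of the barrier at B3LYP-D3(BJ)/def2-SVP; on a next step of the class allow for as much.

On this step itself 9.2 kcal/mol with the median added gives 10.1 kcal/mol, 0.0 kcal/mol from the 10.1 kcal/mol at B3LYP-D3(BJ)/def2-SVP: within that allowance; without the median added the miss is 0.9 kcal/mol; this step is one of the 41 steps counted.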